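`[H]/[O+:6]=[C-:7]/[CH:3](O)[C:5](N)=O`

Notes to self: C5-C7 forms and C5-C3 breaks, in `[H]/[O+:6]=[C-:7]/[CH:3](O)[C:5](N)=O>>N[C:5](=O)/[C:7]([OH:6])=[CH:3]/O`. The steps of one class all share one pattern of changing bonds between the same elements; in this step a carbon-carbon bond forms, a carbon-carbon bond breaks, a carbon-carbon single bond becomes a double bond and a carbon-oxygen double bond becomes a single bond; the members are steps that start from one molecule, taken from a public data set and computed anew. For the class it counts which bonds change and which of them share an atom, nothing else in the molecule; no member has more than 10 non-hydrogen atoms.

Reactant first. It is a chain of three carbons with C3 in the middle, bonded to C7 on one side and to C5 on the other. C5 is the carbonyl carbon of a primary amide: it bears the amide nitrogen and a doubly bonded oxygen. C3 carries one hydrogen and a hydroxyl group besides its two carbon neighbours. C7 has no hydrogen and two neighbours, C3 and O6, and it carries the formal negative charge. O6 carries a hydrogen and the formal positive charge, and it is drawn with a double bond to C7.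

Now the other two changes. C7-O6 drops to a single bond. C3-C7 rises to a double bond. What is new in the product: the amide group now stands on C7, O6 is a hydroxyl group, and the formal charges are gone. At the saddle point, three of the four labelled atoms form a ring and the other labelled atom lies outside it.

One level throughout, B3LYP-D3(BJ)/def2-SVP, gas phase, geometries and harmonic frequencies included; in this class one molecule passes through the saddle point; each barrier is taken from the minimum at the reactant end of the path. No vibration is ever at rest; what all of them keep at absolute zero is the zero-point energy, and its change enters the barrier. This step's barrier: 12.7 kcal/mol in electronic energy, 11.9 kcal/mol with zero-point energy; the correction is -0.8 kcal/mol. -1.1 kcal/mol is the median correction over 46 of the class's steps, and -1.9 kcal/mol to -0.7 kcal/mol holds four in five of them; the step told here lies inside that range. An estimate for a further step of the class: its electronic barrier with 1.1 kcal/mol taken off, give or take 0.8 kcal/mol; at least four counted steps in five bear that out. The rule's answer for this step is 11.6 kcal/mol, the calculated barrier 11.9 kcal/mol; they part by 0.3 kcal/mol: inside the margin.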